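`C[C@@:5]1(c2ccncc2)[CH2:1][CH:8]=[N:4]1>>C/[C:5](c1ccncc1)=[N:4]\[CH:8]=[CH2:1]`

`CC(C)(C)O[C@@:5]1(C)[CH2:1][CH:8]=[N:4]1>>CC(C)(C)O/[C:5](C)=[N:4]/[CH:8]=[CH2:1]`

Each of the two reactions drawn here, read from left to right, is a four-electron ring opening of a 1-azetine.

The single change between the two structures is the group on C5: a 4-pyridyl ring in the 4-pyridyl member, a tert-butoxy group in the tert-butoxy member. The 4-pyridyl ring is bound to C5 through the ring carbon opposite its nitrogen; the tert-butoxy group is bound through its oxygen. Each reactant is a four-membered ring of three carbon atoms and one nitrogen atom. Around that ring run C5, the methylene carbon C1, the imine carbon C8 and N4, which closes back onto C5, and the ring's one double bond joins C8 and N4. Besides C1, N4 and the varied group, C5 bears a methyl group, the same in both members. In both reactions one ring bond breaks, C1-C5, and no new connection between atoms forms. C1-C8 rises to a double bond, N4-C5 rises to a double bond, and C8-N4 drops to a single bond. The varied group sits directly on C5, one end of the breaking bond. Each product is an open chain: C1 and C8 make up a vinyl group on N4, and N4 is doubly bonded to C5, which carries the methyl group and the varied group.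

Both members' barriers are counted from the reactant at its lowest located minimum; the numbers compared are electronic energies at B3LYP-D3(BJ)/def2-SVP; each structure is the one optimised in the gas phase, with the solvent model added by a single-point calculation; two barriers that lie 1.0 kcal/mol or less apart count as too close to call. In the gas phase, the 4-pyridyl member has a barrier of 31.6 kcal/mol and the tert-butoxy member one of 20.3 kcal/mol; between the two lies a gap of 11.3 kcal/mol, the tert-butoxy member being the lower. The 4-pyridyl member comes to a barrier of 32.0 kcal/mol in a conductor-like polarizable continuum model of toluene, the tert-butoxy member to one of 20.8 kcal/mol; between the two lies a gap of 11.2 kcal/mol, the tert-butoxy member being the lower. Between the gas phase and the conductor-like model of toluene the two barriers move by +0.4 kcal/mol (the 4-pyridyl member) and +0.5 kcal/mol (the tert-butoxy member); the tert-butoxy member's barrier less the 4-pyridyl member's makes a gap of -11.3 kcal/mol before the change and of -11.2 kcal/mol after, a move of 0.1 kcal/mol. Taking the counted pairs of the class together, 399 pairs of 336 reactions, a gap moves by 0.2 kcal/mol in the median where a barrier moves by 0.2 kcal/mol (sizes alone), and by 0.5 kcal/mol or less in eight pairs of ten; the order that is called in the gas phase, in 266 pairs, stands in the conductor-like model of toluene in 256, is turned round in none and is too close to call in 10; this pair is among those counted. Should a further pair of this class come up, the gap in the conductor-like model of toluene is usually found within 0.5 kcal/mol of the gap in the gas phase; a barrier by itself moves by 0.2 kcal/mol in the median, no further than a gap (0.2 kcal/mol); these numbers leave aside how near the continuum model comes to the truth. With 0.1 kcal/mol, the move of this pair's gap lies within the allowance of 0.5 kcal/mol; the tert-butoxy member has the lower barrier in the gas phase and in the conductor-like model of toluene alike: the order holds.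

How often such an estimate holds was counted on some computed cases of the class; for further cases it may hold less often.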